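Student: If one saddle point is taken to other levels of theory, how high is the barrier at each of them?

Tutor: In `CC(C)/[CH:4]=[S+:2]/[O-:8].C/[CH:1]=[CH:9]/C=O>>CC(C)[C@@H:4]1[S:2][O:8][C@H:1](C)[C@H:9]1C=O`, two bonds have to be made, C4-C9 and O8-C1. C4-S2 drops to a single bond, and C9-C1 drops to a single bond. As drawn, S2 carries the formal positive charge and O8 the formal negative one. C4 bears the isopropyl group, C1 the methyl group and C9 the aldehyde group. In the drawn product, C4, S2, O8, C1 and C9 stand in a five-membered ring.

The step drawn here, read from left to right, is a 1,3-dipolar cycloaddition of a sulfine (a thiocarbonyl oxide) to an alkene.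

At the saddle point the reacting atoms form a ring of five atoms, and its shape is exo, with the aldehyde's carbonyl group s-trans to the reacting C9-C1 double bond. That saddle point and the minima on both sides were optimised at B3LYP-D3(BJ)/def2-SVP, and every other level here is a single point on those geometries. Two questions are open. How high is the barrier at the geometry's own level, and what does each single point give for the same step?

For the energies, barriers are counted from the separated molecules; unless something else is named they are given in electronic energy, in the gas phase, at B3LYP-D3(BJ)/def2-SVP. The optimised structures give a barrier of 4.1 kcal/mol in electronic energy above the separated molecules at B3LYP-D3(BJ)/def2-SVP in the gas phase. For the step as a whole there is a -40.7 kcal/mol reaction energy in electronic energy between the separate, relaxed molecules of the two sides at B3LYP-D3(BJ)/def2-SVP in the gas phase.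

Now the single points, one at a time. The first keeps the basis set of the geometry's own level and leaves out the dispersion term. Here the calculation gives a barrier of 14.5 kcal/mol in electronic energy above the separated molecules at B3LYP/def2-SVP//B3LYP-D3(BJ)/def2-SVP in the gas phase. The whole step comes with a -31.5 kcal/mol reaction energy in electronic energy between the separate, relaxed molecules of the two sides at B3LYP/def2-SVP//B3LYP-D3(BJ)/def2-SVP in the gas phase. Going from B3LYP-D3(BJ)/def2-SVP to B3LYP/def2-SVP//B3LYP-D3(BJ)/def2-SVP, in electronic energy in the gas phase, raises the barrier, counted from the separated molecules, by 10.4 kcal/mol.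

The second single point swaps the basis set and nothing else. The saddle point now stands at a barrier of 14.0 kcal/mol in electronic energy above the separated molecules at B3LYP-D3(BJ)/def2-TZVP//B3LYP-D3(BJ)/def2-SVP in the gas phase. Beside it we have a -22.9 kcal/mol reaction energy in electronic energy between the separate, relaxed molecules of the two sides at B3LYP-D3(BJ)/def2-TZVP//B3LYP-D3(BJ)/def2-SVP in the gas phase. Going from B3LYP-D3(BJ)/def2-SVP to B3LYP-D3(BJ)/def2-TZVP//B3LYP-D3(BJ)/def2-SVP, in electronic energy in the gas phase, raises the barrier, counted from the separated molecules, by 9.9 kcal/mol.

The third brings another functional and another basis set at once. Its answer to your question is a barrier of 9.2 kcal/mol in electronic energy above the separated molecules at M06-2X/6-311+G(d,p)//B3LYP-D3(BJ)/def2-SVP in the gas phase. For the whole step it has a -44.6 kcal/mol reaction energy in electronic energy between the separate, relaxed molecules of the two sides at M06-2X/6-311+G(d,p)//B3LYP-D3(BJ)/def2-SVP in the gas phase. Going from B3LYP-D3(BJ)/def2-SVP to M06-2X/6-311+G(d,p)//B3LYP-D3(BJ)/def2-SVP, in electronic energy in the gas phase, raises the barrier, counted from the separated molecules, by 5.1 kcal/mol. Outside that comparison, ωB97M-V/def2-TZVP, which benchmarks usually find more accurate, gives this step a barrier of 15.7 kcal/mol and a reaction energy of -33.6 kcal/mol on the same geometries.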